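The reacting atoms of `C[C@H:8]1[CH:6]=[C:5](c2ccc(C#N)cc2)[CH2:7][C:2](=O)[O:4]1` differ in what they carry. C8 holds a methyl group and one hydrogen and is the stereocentre of the molecule; its two remaining bonds go to the ring oxygen O4 and to the alkene carbon C6. C6 bears one hydrogen. C5, the second alkene carbon, bears a phenyl ring with a cyano group at the para position, and its third bond goes to C7. C7 is a methylene carbon with two hydrogens, and it links C5 to C2. C2 is the carbonyl carbon of the ester group: it holds its exocyclic oxygen by a double bond and O4 by a single bond. The ring of the reactant has six atoms, five carbons and one oxygen, and contains one carbon-carbon double bond.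

The reaction as drawn is `C[C@H:8]1[CH:6]=[C:5](c2ccc(C#N)cc2)[CH2:7][C:2](=O)[O:4]1>>C/[CH:8]=[CH:6]\[C:5](c1ccc(C#N)cc1)=[CH2:7].O=[C:2]=[O:4]`. C7-C2 breaks and C8-O4 breaks, and this opens the ring and releases C2 with its two oxygens as carbon dioxide, `O=[C:2]=[O:4]`. In the same step, O4-C2 rises to a double bond, C7-C5 rises to a double bond, C6-C8 rises to a double bond, and C5-C6 drops to a single bond. The remaining product is the open-chain diene `[CH2:7]=[C:5](/[CH:6]=[CH:8]\C)c1ccc(C#N)cc1`. Its carbon chain runs from C7 through C5 and C6 to C8 and ends in the methyl group. C7 is now a terminal methylene carbon that still has its two hydrogens. The cyanophenyl group stays on C5, which is now an inner carbon of the diene, bonded to C7 and C6. C6 keeps its hydrogen. C8 keeps its hydrogen and its methyl group and is now an alkene carbon, and the stereocentre of the reactant is gone.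

55 reactions that we have computed ourselves make up a card of this reaction's class: each, as drawn, a retro-hetero-Diels-Alder loss of carbon dioxide from a 3,6-dihydro-2-pyranone to a diene, each with a path that joins its two ends; all of them are computed here along the path that forms the new stereogenic double bond in the (Z) form, and start from a 3,6-dihydro-2-pyranone with groups at position 6 and on the double bond; this reaction, of which the same holds, is not among them. At ωB97M-V/def2-TZVP//B3LYP-D3(BJ)/def2-SVP in the gas phase, all energies are electronic; a barrier counts from the minimum at the reactant end of the path. Eight of ten barriers of the card lie between 42.1 kcal/mol and 50.2 kcal/mol; the median, 46.4 kcal/mol, is the estimate for this reaction. The card's test on itself: each member is left out in turn and given the median of the others; the mean absolute error is 2.9 kcal/mol, and 31% of the estimates lie within two kcal/mol. Computed for this reaction itself, the barrier is 49.5 kcal/mol. Against the card's middle eight tenths this barrier lies inside the span. The estimate came out 3.1 kcal/mol too low, a miss about as large as the card's mean error of 2.9 kcal/mol. At the saddle point, C7-C2: between 1.72 Å and 1.79 Å in eight of ten of the card's reactions, 1.76 Å in their median, which is the estimate, 1.76 Å in the calculation, 0.00 Å apart; C8-O4: between 2.19 Å and 2.29 Å in eight of ten of the card's reactions, 2.25 Å in their median, which is the estimate, 2.26 Å in the calculation, 0.01 Å apart. By how far its bonds have changed, this is a central transition state.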